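`CC(=O)[C:5]#[N+:1][O-:6].C=CCN1C(=O)[CH:2]=[CH:9]C1=O`

What sits on the reacting atoms? In one molecule, C5 carries an acetyl group and is triple-bonded to N1, which bears O6; N1 has a formal positive charge and O6 a formal negative one. In the other, C2 and C9 are joined by a double bond inside a five-membered imide ring. Each of them stands next to a carbonyl carbon, and the ring nitrogen carries an allyl group. The reaction as drawn is `CC(=O)[C:5]#[N+:1][O-:6].C=CCN1C(=O)[CH:2]=[CH:9]C1=O>>C=CCN1C(=O)[C@H:2]2[C:5](C(C)=O)=[N:1][O:6][C@H:9]2C1=O`.

Which bonds change? C5-C2 and O6-C9 form, and a new five-membered ring closes through C5, N1, O6, C9 and C2. C2-C9 drops to a single bond, and C5-N1 drops to a double bond.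

As drawn, from left to right, this step is a 1,3-dipolar cycloaddition of a nitrile oxide to an alkene.

How high should the barrier be? The forecaster expected the acetyl group to pull electron density out of the dipole. The forecaster reasoned that the two imide carbonyls would do the same to the double bond of the other molecule. The forecaster expected a weak orbital interaction in either sense, because both molecules would be electron-poor. The forecaster judged that the reactive, cis-locked double bond would roughly offset that mismatch. The forecaster concluded that the mismatch would still push the barrier up.

And the energy of the whole step? The forecaster expected a negative reaction energy because two new sigma bonds would replace two pi bonds and a ring would close. The forecaster thought that lost conjugation in the imide ring would trim this gain. The forecaster expected the new carbon-nitrogen double bond to stay conjugated with the acetyl group.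

What does the calculation find for the climb? Unless the sentence names something else, read every energy as electronic energy at ωB97M-V/def2-TZVP on geometries from B3LYP-D3(BJ)/def2-SVP in the gas phase and every barrier as measured from the separated molecules. The climb comes out as an 8.4 kcal/mol barrier above the separated molecules, in electronic energy at ωB97M-V/def2-TZVP//B3LYP-D3(BJ)/def2-SVP in the gas phase. The blind forecast of 14.0 kcal/mol for the barrier in electronic energy above the separated molecules at ωB97M-V/def2-TZVP//B3LYP-D3(BJ)/def2-SVP in the gas phase was 5.6 kcal/mol too high.

What does each kind of energy make of that climb? Zero-point energy is the vibrational energy that a molecule keeps even at its lowest level. With that term included, the step faces a 9.3 kcal/mol barrier above the separated molecules, in electronic energy with zero-point energy at ωB97M-V/def2-TZVP//B3LYP-D3(BJ)/def2-SVP in the gas phase. Enthalpy brings an 8.8 kcal/mol barrier above the separated molecules, in enthalpy at ωB97M-V/def2-TZVP//B3LYP-D3(BJ)/def2-SVP in the gas phase. In free energy the step faces a 22.6 kcal/mol barrier above the separated molecules, in free energy (harmonic, 1 atm) at ωB97M-V/def2-TZVP//B3LYP-D3(BJ)/def2-SVP in the gas phase. The treatment of the low modes gives a 23.5 kcal/mol barrier above the separated molecules, in free energy (low modes after Grimme, 1 atm) at ωB97M-V/def2-TZVP//B3LYP-D3(BJ)/def2-SVP in the gas phase. The other standard state yields a 20.7 kcal/mol barrier above the separated molecules, in free energy (harmonic, 1 M) at ωB97M-V/def2-TZVP//B3LYP-D3(BJ)/def2-SVP in the gas phase. With both choices made, the step has a 21.6 kcal/mol barrier above the separated molecules, in free energy (low modes after Grimme, 1 M) at ωB97M-V/def2-TZVP//B3LYP-D3(BJ)/def2-SVP in the gas phase.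

Where does the step lead? The path has a -39.2 kcal/mol reaction energy between the minima at the two ends of the path, in electronic energy at ωB97M-V/def2-TZVP//B3LYP-D3(BJ)/def2-SVP in the gas phase. The same path has a -30.1 kcal/mol reaction energy between the minima at the two ends of the path, in electronic energy at B3LYP-D3(BJ)/def2-SVP in the gas phase. The separate molecules give a -51.6 kcal/mol reaction energy between the separate, relaxed molecules of the two sides, in electronic energy at ωB97M-V/def2-TZVP//B3LYP-D3(BJ)/def2-SVP in the gas phase. The blind forecast of -44.0 kcal/mol for the reaction energy in electronic energy between the separate, relaxed molecules of the two sides at ωB97M-V/def2-TZVP//B3LYP-D3(BJ)/def2-SVP in the gas phase was 7.6 kcal/mol too high.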